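Bonds to make and break, straight from the labels: `CC(C)C[C:3](=[CH2:2])[CH2:7][N:4]=[N+:9]=[N-:6]>>CC(C)C[C:3]([CH2:2][N:6]=[N+:9]=[N-:4])=[CH2:7]` has N6-C2 forming and N4-C7 breaking. The step drawn here, read from left to right, is a [3,3]-sigmatropic shift of an allylic azide (Winstein rearrangement). The molecules on the two sides of this step are the same, though atoms have changed places: the step is degenerate.

The molecule on each side is an open-chain allylic azide with one branched alkyl group. On the left, C3 is the alkene carbon that holds three carbons: C2, a methylene end joined to it by the double bond; C7, a methylene joined by a single bond; and the isobutyl group, attached through its own unlabelled methylene. C7 carries the azide through N4, with N9 in the middle of the nitrogen chain and N6 at its terminus, bearing the formal minus charge. C3-C2 drops to a single bond and C7-C3 rises to a double bond. On the right, C2 is the saturated methylene that holds the azide, now through N6, and N4 is the terminal nitrogen, with the formal minus charge. C2 and C7 each carry two hydrogens and no further group beyond what is named here.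

The barriers told here are electronic energies, all at B3LYP-D3(BJ)/def2-SVP; every barrier is taken from the reactant at its lowest located minimum; no structure was relaxed in a solvent model: each such model acts on the gas-phase geometries as they are. For this step the calculation gives a barrier of 26.4 kcal/mol in the gas phase and of 24.3 kcal/mol in a conductor-like polarizable continuum model of acetonitrile: the change of medium shifts the barrier by -2.1 kcal/mol. Taking the 140 counted steps of the class together, the same change of medium shifts the barrier by -1.7 kcal/mol in the median, and by -2.6 kcal/mol to -0.7 kcal/mol in eight of ten; this step is one of the counted; it lies within that span. As for a further step of this class, take 1.7 kcal/mol off the value in the gas phase, and the result estimates that step's barrier in the conductor-like model of acetonitrile, plus or minus 1.0 kcal/mol (so far does the span reach from its median); what the margin covers is the shift's spread among the counted steps, not a model's error; with 1.0 kcal/mol of margin on 1.7 kcal/mol, eight cases of ten share the sign of the shift, while its size runs from -2.6 kcal/mol to -0.7 kcal/mol. Taking this step as the case, 26.4 kcal/mol less 1.7 kcal/mol is 24.7 kcal/mol; the barrier computed in the conductor-like model of acetonitrile is 24.3 kcal/mol, a distance of 0.4 kcal/mol, inside the margin; without the 1.7 kcal/mol of the rule the gap is 2.1 kcal/mol.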